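Two bonds have to be made in `C[N:7]=[N+:9]=[N-:4].c1cc([C:2]#[CH:1])co1>>C[n:7]1[n:9][n:4][cH:1][c:2]1-c1ccoc1`: N7-C2 and N4-C1. Let us read them off the board. N7 carries the methyl group in `C[N:7]=[N+:9]=[N-:4]`, and its new partner is C2, the alkyne carbon that bears the furan ring in `[CH:1]#[C:2]c1ccoc1`. N4 is the terminal nitrogen, and its new partner is C1, the alkyne carbon with the hydrogen. We mark no bond as breaking: N7-N9, N9-N4 and C2-C1 all stay as links between the same atoms. N7, N9, N4, C1 and C2 close a ring of five atoms in `Cn1nncc1-c1ccoc1`.

As drawn, from left to right, this step is a 1,3-dipolar cycloaddition of an azide to an alkyne.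

The saddle point, where the reacting atoms form a ring of five atoms, and the minima on both sides are optimised at B3LYP-D3(BJ)/def2-SVP. Each other level we consider here is a single point on those structures. How high is the barrier at the level of the geometry, and what do M06-2X/6-31G(d) and ωB97X-D/def2-SVP give for this saddle point? How far apart do the numbers lie?

The level is B3LYP-D3(BJ)/def2-SVP in the gas phase, the energies are given in electronic energy and a barrier is counted from the separated molecules, unless something else is named. We start the column on the board with a barrier that comes to 13.8 kcal/mol above the separated molecules, in electronic energy at B3LYP-D3(BJ)/def2-SVP in the gas phase. Beside it we write a barrier that comes to 17.4 kcal/mol above the separated molecules, in electronic energy at M06-2X/6-31G(d)//B3LYP-D3(BJ)/def2-SVP in the gas phase. The third entry is a barrier that comes to 17.6 kcal/mol above the separated molecules, in electronic energy at ωB97X-D/def2-SVP//B3LYP-D3(BJ)/def2-SVP in the gas phase.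

Now we turn to the two ends of the path. What lies between the two sides of the reaction? The new column opens with a -74.7 kcal/mol reaction energy between the separate, relaxed molecules of the two sides, in electronic energy at B3LYP-D3(BJ)/def2-SVP in the gas phase. Next to it we put a -79.8 kcal/mol reaction energy between the separate, relaxed molecules of the two sides, in electronic energy at M06-2X/6-31G(d)//B3LYP-D3(BJ)/def2-SVP in the gas phase. It closes with a -81.3 kcal/mol reaction energy between the separate, relaxed molecules of the two sides, in electronic energy at ωB97X-D/def2-SVP//B3LYP-D3(BJ)/def2-SVP in the gas phase.

Back to the saddle point, then, and to the gaps between the barrier entries. Which way does each of the other levels differ from the level of the geometry, and by how much? Going from B3LYP-D3(BJ)/def2-SVP to M06-2X/6-31G(d)//B3LYP-D3(BJ)/def2-SVP, in electronic energy in the gas phase, raises the barrier, counted from the separated molecules, by 3.6 kcal/mol. For the remaining level on the board, going from B3LYP-D3(BJ)/def2-SVP to ωB97X-D/def2-SVP//B3LYP-D3(BJ)/def2-SVP, in electronic energy in the gas phase, raises the barrier, counted from the separated molecules, by 3.8 kcal/mol. Outside that comparison, ωB97M-V/def2-TZVP, which benchmarks usually find more accurate, gives this step a barrier of 19.5 kcal/mol and a reaction energy of -74.6 kcal/mol on the same geometries.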